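Notes to self on this one step: `C[N+:3](=[CH2:6])[CH2-:9].N#CC[C:1]#[CH:2]>>C[N:3]1[CH2:6][CH:2]=[C:1](CC#N)[CH2:9]1`.

On seeing these structures the forecaster thought at once of a dipole that would be extremely reactive toward any pi bond. As drawn, from left to right, this step is a 1,3-dipolar cycloaddition of an azomethine ylide to an alkyne. Partner A is `[CH2:6]=[N+:3]([CH2-:9])C`, which bears N3, C6 and C9, and partner B is `[CH:2]#[C:1]CC#N`, which bears C1 and C2.

Reading the drawing: N3 bears a methyl group and is bonded to C6 and C9, and both of these are bare methylene carbons. As drawn, N3 carries the positive charge and C9 the negative one. In partner B, C1 bears the cyanomethyl group and C2 is the terminal carbon with its hydrogen. The cyano group is tied to C1 through a saturated carbon. Two bonds form, C6-C2 and C9-C1. The ring in the product has five atoms, C2-C1 is drawn triple on the left and double on the right, and C6-N3 is drawn double on the left and single on the right.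

The forecaster reasoned that a parent ylide with only a methyl group on nitrogen had a very high-lying occupied orbital. The forecaster judged the alkyne essentially unactivated, since a saturated carbon kept the cyano group away from the triple bond and left it only a weak inductive pull. The barrier above the separated molecules should therefore be low, though somewhat above what the most activated partners would need. The forecaster reasoned that a strongly exothermic step should pass through an early transition state, with both new bonds still long. It reasoned that the two ends of the dipole were electronically equivalent, and that any asymmetry would have to come from the alkyne. The forecaster expected C6-C2 to be a little shorter than C9-C1, since C2 was the unsubstituted terminal carbon and C9-C1 had to form at the carbon carrying the cyanomethyl group.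

Now the calculation: energies are given in electronic energy at ωB97X-D/def2-TZVP//B3LYP-D3(BJ)/def2-SVP in the gas phase and a barrier is counted from the separated molecules, unless something else is named. How high is the saddle point? The calculation starts with a barrier of 3.9 kcal/mol at ωB97X-D/def2-TZVP//B3LYP-D3(BJ)/def2-SVP in the gas phase, in electronic energy, above the complex of the two partners. The second figure for the same saddle point is a barrier of -2.6 kcal/mol at ωB97X-D/def2-TZVP//B3LYP-D3(BJ)/def2-SVP in the gas phase, in electronic energy, above the separated molecules. The blind forecast of 7.0 kcal/mol for the barrier in electronic energy above the separated molecules at ωB97X-D/def2-TZVP//B3LYP-D3(BJ)/def2-SVP in the gas phase lies 9.6 kcal/mol over the calculated value. The separated molecules first bind to a complex that lies 6.5 kcal/mol below them; the saddle point lies above that complex and below the separated molecules: hence the minus sign.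

The whole step carries a -90.5 kcal/mol reaction energy at ωB97X-D/def2-TZVP//B3LYP-D3(BJ)/def2-SVP in the gas phase, in electronic energy, between the separate, relaxed molecules of the two sides.

What does reaching the saddle point cost each partner? The electronic distortion energy of partner B at B3LYP-D3(BJ)/def2-SVP in the gas phase, 5.3 kcal/mol, is larger than that of partner A, 3.3 kcal/mol. Next comes an electronic interaction energy of -15.0 kcal/mol between the two distorted partners at the transition state at B3LYP-D3(BJ)/def2-SVP in the gas phase. Between the frontier orbitals, the gap from the HOMO of partner A to the LUMO of partner B at B3LYP-D3(BJ)/def2-SVP, 4.3 eV, is smaller than the gap from the HOMO of partner B to the LUMO of partner A at B3LYP-D3(BJ)/def2-SVP, 8.1 eV.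

On to the geometry. The optimised saddle point has C6-C2 at 2.57 Å at the transition state. The forecast of 2.25 Å for C6-C2 is 0.32 Å shorter than the calculated value. Its other new bond stands at C9-C1 at 2.54 Å. The forecast of 2.40 Å for C9-C1 is 0.14 Å shorter than the calculated value and counts as a hit. For scale, the path ends with C6-C2 at 1.50 Å at the product end of the path and C9-C1 at 1.51 Å.

For what comes next, the charges are IAO charges and the bond orders are of Wiberg's kind, in the IAO basis, at B3LYP-D3(BJ)/def2-SVP. How much charge has moved between the partners? Partner A has given up 0.15 e of charge at the transition state, and partner B has taken up 0.15 e of charge at the transition state. Atom by atom, C6 carries -0.38 e on C6 at the reactant end of the path and then -0.31 e on C6 at the transition state. C9 carries -0.38 e on C9 at the reactant end of the path and then -0.33 e on C9 at the transition state.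

How far have the new bonds come? The saddle point shows a C6-C2 bond order of 0.19 and a C9-C1 bond order of 0.18. The bonds already present in the partners stand at a C6-N3 bond order of 1.37, a C2-C1 bond order of 2.68 and an N3-C9 bond order of 1.35. C6-C2 has covered 16% of the way to its product bond order, and C9-C1 has covered 15% of the way to its product bond order. On average the two forming bonds stand at 15% of their change in bond order. The blind forecast that the transition state would be early holds: the saddle point is early.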